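`c1cc([C:8](=[O:6])[SiH3:9])ccn1`

On the reacting carbon C8 of the reactant sit three partners as drawn: O6 by a double bond, Si9 of a silyl group by a single bond, and a pyridine ring, joined through the ring carbon opposite the ring nitrogen. Si9 carries three hydrogens, and O6 is terminal. The step is drawn as `c1cc([C:8](=[O:6])[SiH3:9])ccn1>>c1cc([C:8][O:6][SiH3:9])ccn1`. As drawn, from left to right, this step is a 1,2-shift of silicon from carbon to oxygen in an acylsilane. The product `[SiH3:9][O:6][C:8]c1ccncc1` is a carbene: C8 has two bonds as drawn, one to O6 and one to the ring, and it bears no hydrogen. O6 now stands between C8 and Si9. Si9-O6 forms, Si9-C8 breaks, and C8-O6 drops to a single bond. Every structure stays as optimised in the gas phase; a solvent model changes the energy alone; every barrier here is an electronic energy at B3LYP-D3(BJ)/def2-SVP; barriers are heights above the reactant at its lowest located minimum. This step's barrier stands at 36.5 kcal/mol in the gas phase and at 37.6 kcal/mol in a conductor-like polarizable continuum model of acetonitrile: the change of medium shifts the barrier by +1.1 kcal/mol. Across the 105 steps counted in this class, the shifts centre on a median of +1.0 kcal/mol, with eight of ten inside +0.2 kcal/mol to +1.7 kcal/mol; this step is one of the counted; it lies within that span. When a further step of the class is taken up, add 1.0 kcal/mol to the value in the gas phase, and the result estimates that step's barrier in the conductor-like model of acetonitrile; the margin that goes with the estimate is 0.8 kcal/mol (so far does the span reach from its median); what the margin covers is the shift's spread among the counted steps, not a model's error; the margin of this class is larger than half of its median shift (0.8 kcal/mol against 1.0 kcal/mol): in eight of ten counted steps the barrier shifts the same way, by +0.2 kcal/mol at one end and +1.7 kcal/mol at the other. This step's barrier by the rule is 36.5 kcal/mol plus 1.0 kcal/mol, which is 37.5 kcal/mol; computed in the conductor-like model of acetonitrile, the barrier is 37.6 kcal/mol; the two lie 0.1 kcal/mol apart, inside the margin; had nothing been added, 1.1 kcal/mol would lie between the two.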